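Let us put the bromo member on the board first: `Br[c:2]1[n:4][n:7][cH:6][n:3][n:9]1.C[C:11]#[CH:1]>>C[C:11]1=[CH:1][C@:2]2(Br)[N:4]=[N:7][C@H:6]1[N:3]=[N:9]2`. The ring `Br[c:2]1[n:4][n:7][cH:6][n:3][n:9]1` carries bromine on C2 and a hydrogen on C6, and the alkyne `[CH:1]#[C:11]C` has its methyl group on C11 and a hydrogen on C1. Now the isopropoxy member: `CC(C)O[c:2]1[n:4][n:7][cH:6][n:3][n:9]1.C[C:11]#[CH:1]>>CC(C)O[C@@:2]12[N:4]=[N:7][C@@H:6]([N:3]=[N:9]1)[C:11](C)=[CH:1]2`. Its ring `CC(C)O[c:2]1[n:4][n:7][cH:6][n:3][n:9]1` has the isopropoxy group on C2, where the bromine stood, and nothing else on the board differs. Two bonds form, C2-C1 and C6-C11, so the group sits directly on an atom that gains a bond.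

What should that one change do? The forecaster reasoned that the ring would act as the electron-poor diene, with the alkyne as the electron-rich partner. A poorer ring should bring a lower barrier, and a richer ring should bring a higher one. To the forecaster bromine would leave the ring nearly as poor as the parent. The isopropoxy group should push lone-pair density onto the ring and should also stabilize the planar reactant. That stabilization would be lost once C2 began to pyramidalize. Both effects should push the isopropoxy barrier up. The forecaster concluded that the bromo member would have the clearly lower barrier. It judged that the gap would be plain rather than marginal.

The level is ωB97M-V/def2-TZVP//B3LYP-D3(BJ)/def2-SVP in the gas phase, the energies are given in electronic energy and a barrier is counted from the separated molecules, unless something else is named. On the order of the two barriers in the calculation, the blind forecast that the bromo member would have the lower barrier holds: the barrier in electronic energy above the separated molecules at ωB97M-V/def2-TZVP//B3LYP-D3(BJ)/def2-SVP in the gas phase for the isopropoxy member, 19.9 kcal/mol, is higher than that for the bromo member, 17.0 kcal/mol. The blind forecast of 4.0 kcal/mol for the gap by which the bromo member would lie below the other, both barriers taken in electronic energy above the separated molecules at ωB97M-V/def2-TZVP//B3LYP-D3(BJ)/def2-SVP in the gas phase, came out 1.1 kcal/mol too large, which counts as a hit. The barrier in electronic energy above the separated molecules at ωB97M-V/def2-TZVP//B3LYP-D3(BJ)/def2-SVP in the gas phase of the isopropoxy member lies 2.9 kcal/mol above that of the bromo member.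

Now we look at each transition state in turn. By bond order is meant the Wiberg bond order in the IAO basis, at B3LYP-D3(BJ)/def2-SVP. The group stands on C2, and the bond we ask about is C2-C1, with C6-C11 beside it. C2-C1 and C6-C11 are about equally far along at the transition state of the bromo member. At the transition state of the isopropoxy member, C2-C1 and C6-C11 are about equally far along. Setting the two members side by side on the board, the two members are about the same in the mean share of their change in bond order that the two forming bonds have made, the share of its change in bond order that C2-C1 has made, the share of its change in bond order that C6-C11 has made and the synchronicity, all at the transition state. As for the place on the path, the transition state is early in both members.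

Where does the step end? The reaction energy in electronic energy between the separate, relaxed molecules of the two sides at ωB97M-V/def2-TZVP//B3LYP-D3(BJ)/def2-SVP in the gas phase for the isopropoxy member, -34.7 kcal/mol, is higher than that for the bromo member, -40.0 kcal/mol.

Last, we go back to the two barriers: the barrier in electronic energy above the separated molecules at B3LYP-D3(BJ)/def2-SVP in the gas phase for the isopropoxy member, 16.4 kcal/mol, is higher than that for the bromo member, 13.5 kcal/mol.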